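`C[C:8](=O)[O:2]/[CH:1]=[N:5]/c1cccc(C#N)c1`

Two bonds, N5-C8 and O2-C8, are the ones to examine in the step `C[C:8](=O)[O:2]/[CH:1]=[N:5]/c1cccc(C#N)c1>>C[C:8](=O)[N:5](c1cccc(C#N)c1)[CH:1]=[O:2]`. The step drawn here, read from left to right, is a Mumm rearrangement. On the reactant side, O2 links two carbons. One is C8, the carbonyl carbon of an acetyl group, which also bears a methyl group and a carbonyl oxygen. The other is C1, which carries one hydrogen and is double-bonded to N5. N5 carries a phenyl ring with a cyano group meta to it, and its only partners are C1 and that ring. C8 and N5 are therefore connected in the reactant only through the chain of O2 and C1. On the product side, N5-C8 forms and O2-C8 breaks, and the acetyl group passes from O2 to N5. C1-O2 rises to a double bond and C1-N5 drops to a single bond. O2 is now the carbonyl oxygen of a formyl group, with C1 as its carbon and the one hydrogen still on it. The product is an imide, in which N5 bears three groups: the acetyl group, the formyl group and the cyanophenyl ring. Both levels are run on one set of geometries, from B3LYP-D3(BJ)/def2-SVP; the energies are electronic, in the gas phase; a reaction energy is the difference between the reactant and the product, each at its lowest located minimum. At B3LYP-D3(BJ)/def2-SVP this step's reaction energy is -16.3 kcal/mol; at B3LYP-D3(BJ)/def2-TZVP it is -14.7 kcal/mol: the reaction energy shifts by +1.6 kcal/mol. Within the class, over 147 counted steps, the shift has its median at +2.1 kcal/mol; +1.2 kcal/mol to +2.8 kcal/mol holds eight of ten; among those counted, this step lies inside that span. With a further step of this class in hand, the estimate of the reaction energy at B3LYP-D3(BJ)/def2-TZVP is the value at B3LYP-D3(BJ)/def2-SVP plus 2.1 kcal/mol, with a margin of 0.9 kcal/mol, as far as that span reaches from the median; it is the shift's spread that the margin measures: how near either level comes to the true value is another matter. For this step the rule yields -16.3 kcal/mol plus 2.1 kcal/mol, that is -14.2 kcal/mol; the value computed at B3LYP-D3(BJ)/def2-TZVP is -14.7 kcal/mol, a gap of 0.5 kcal/mol, inside the margin.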